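Buta-1,3-diene, an open chain of four carbons with two conjugated double bonds, meets cyclopropanecarbaldehyde, an aldehyde whose carbonyl carbon hangs on a three-membered ring: `[CH2:1]=[CH:8][CH:7]=[CH2:9].C1CC1[CH:3]=[O:5]>>C1CC1[C@H:3]1[CH2:1][CH:8]=[CH:7][CH2:9][O:5]1`. The product as drawn is a six-membered ring that holds one oxygen and one double bond and keeps the cyclopropyl group. Two bonds form, C1-C3 and C9-O5, and none breaks. The reacting atoms form a ring of six atoms at the exo transition state, and where the path begins, the two partners lie side by side in one complex.

Reactant end of the path, transition state, product end: in that order, the Wiberg orders (IAO basis, at B3LYP-D3(BJ)/def2-SVP) of the bonds that change: C1-C3 0.00, 0.45, 0.99; C9-O5 0.01, 0.38, 0.98; C8-C7 1.10, 1.42, 1.92; C1-C8 1.90, 1.43, 1.03; C7-C9 1.90, 1.46, 1.02; C3-O5 1.87, 1.43, 0.94. The synchronicity at the transition state is 0.92: it is counted only over the bonds that form or break (C1-C3 and C9-O5), not over those that only change their order, and 1 would mean that all of them have gone through the same share of their change in bond order. In the mode that belongs to the single imaginary frequency of 558i cm-1 at the transition state, C1-C3 has the largest share of the stretching of the two forming bonds: 57%.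

In e, and once more in the order reactant end of the path, transition state, product end, the labelled atoms bear these IAO charges, at B3LYP-D3(BJ)/def2-SVP: C1 -0.29, -0.30, -0.26; C8 -0.13, -0.09, -0.14; C7 -0.14, -0.18, -0.17; C9 -0.28, -0.12, -0.04; C3 0.27, 0.17, 0.11; O5 -0.40, -0.43, -0.40. C3 is the carbonyl carbon of the aldehyde, joined to the cyclopropyl group, to one hydrogen and to O5, and in the product it is the stereocentre of the new ring; on the way to the transition state C3 has become more negative by 0.10 e: the largest such shift among the labelled atoms. C9 is the methylene end of the diene that binds to the carbonyl oxygen, with C7 as its neighbour in the chain; the largest shift toward positive charge among the labelled atoms on the way to the transition state is C9's: 0.16 e. The Wiberg orders of an atom's own changing bonds, summed at the reactant end of the path, then at the transition state, then at the product end: C3 (C1-C3 and C3-O5): 1.87, 1.88, 1.93, with less than 0.10 between the three; C9 (C9-O5 and C7-C9): 1.91, 1.84, 2.00, with a value at the transition state that is neither its lowest nor its highest by as much as 0.10. For the approach of the diene to the carbonyl group the calculation gives a 30.1 kcal/mol barrier in electronic energy above the separated molecules at ωB97M-V/def2-TZVP//B3LYP-D3(BJ)/def2-SVP in the gas phase.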